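Student: What happens in this step, and how far is its barrier corrected?

Tutor: Start from the groups on the reacting atoms in the step as drawn, `Clc1ccc([C:3]2(c3ccc(Cl)cc3)[N:7]=[N:4][CH2:5][S:1]2)cc1>>Clc1ccc([C-:3](c2ccc(Cl)cc2)[S+:1]=[CH2:5])cc1.[N:7]#[N:4]`: C3 carries two para-chlorophenyl groups, and C5 is a methylene carbon with two hydrogens. The step drawn here, read from left to right, is a loss of dinitrogen from a 2,5-dihydro-1,3,4-thiadiazole to a reactive thiocarbonyl ylide, which goes on to a thiirane in the Barton-Kellogg olefination.

The reactant is one neutral molecule, a five-membered ring that runs C3, N7, N4, C5, S1 and back to C3. C3 is the quaternary ring carbon: its four neighbours are the two aryl carbons, N7 and S1. Each aryl ring has its chlorine para to C3. N7 and N4 are joined by a double bond, and each nitrogen has one carbon neighbour, N7 on C3 and N4 on C5. S1 is the ring sulfur, a neutral atom between C3 and C5, and no hydrogen sits on it or on either nitrogen.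

The two bonds that break are the two that hold the nitrogens in the ring: C5-N4 and N7-C3. The two nitrogens make up one molecule, and N4-N7, drawn double in the ring, is a triple bond in dinitrogen. The sulfur product is an open chain with C5, S1 and C3 in a row. C5-S1, a single bond in the ring, rises to a double bond, which makes C5 a terminal methylene end and gives S1 a positive formal charge. C3 now bears a negative formal charge beside its two aryl groups.

The two barriers told here count from the reactant at its lowest located minimum; in this class one molecule passes through the saddle point; all at B3LYP-D3(BJ)/def2-SVP, geometries and harmonic frequencies too, as an ideal gas at 298.15 K and 1 atm. From electronic to Gibbs free energy a barrier adds three changes: zero-point energy, thermal enthalpy, and entropy times minus the temperature. This step's barrier is 19.4 kcal/mol in electronic energy and 17.6 kcal/mol in free energy: a correction of -1.8 kcal/mol. Four in five corrections among 36 counted steps of this class fall between -3.5 kcal/mol and -1.8 kcal/mol; the median is -2.4 kcal/mol; the step told here lies at the upper end of that range. For a further step of the class: its electronic barrier less 2.4 kcal/mol, margin 1.1 kcal/mol: enough in at least four of five counted steps. For this step the median correction gives 17.0 kcal/mol, the computed barrier 17.6 kcal/mol: a gap of 0.6 kcal/mol, inside the margin.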